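`CC1(C)C([CH:6]1[C:4]([NH:1][c:5]1ccc(c[c:3]1C)N1C[C@@H](CC1)N1CCC[C@H]1C)=[O:2])(C)C`

Beside C4 I find the carbonyl oxygen O2 and C6, a cyclopropane carbon whose ring neighbours each hold a pair of methyl groups. On N1 I find H1 and the aryl carbon C5. C3 stands next to C5 in the ring and carries a methyl group, on one flank only. Across the ring from C5 hangs a pyrrolidine, and that pyrrolidine holds another one, with a methyl group of its own. I draw it all out.

`CC1(C)C([CH:6]1[C:4]([NH:1][c:5]1ccc(c[c:3]1C)N1C[C@@H](CC1)N1CCC[C@H]1C)=[O:2])(C)C`

What happens here is a rotation about the carbon-nitrogen bond of an N-aryl amide. The start and the end look alike on paper, and every stereocentre stays untouched. The neural network potential OrbMol v2 provided the energies and structures.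

The drawing leaves me with questions. Which group faces O2 at each stage? Where do H1 and C5 go at the crest? Does C4-N1 stretch on the way over? What does N1 do with its three bonds? Does C4-C6 respond? Does the aryl ring stay put? What does the climb cost?

I begin with the sides. H1 and C5 trade places: H1 is on the side of O2 at the outset, C5 at the finish. The torsion angle O2-C4-N1-H1 is about 0° at the outset, 69° at the top and about -175° at the finish. At the top the torsion O2-C4-N1-C5 comes to -57°; it is about -170° at the outset and about 0° at the finish. Now I can picture the crest. At the top both groups on N1 lean toward O2, one on each face of the carbonyl plane.

Next, the turning bond. C4-N1 measures 1.45 Å at the top, against 1.37 Å at the outset and 1.37 Å at the finish. The sum of the three bond angles at N1 goes from 359° at the outset to about 335° at the top and to 360° at the finish. Then I look at the cyclopropane side. At the outset C4-C6 is 1.49 Å, at the top 1.47 Å, at the finish 1.49 Å. The aryl ring comes after that. C5-N1 turns as well on the way. At the outset the tilt about C5-N1, counted from flat, is about 70°, at the top about 35°, at the finish about 70°.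

I note where my numbers come from. OrbMol v2 imitates ωB97M-V with def2-TZVPD. I put the three points on one ladder.

The measure is gas-phase electronic energy, from the first minimum. This path carries a barrier of 16.0 kcal/mol. The path was traced from one starting conformer. End minus start is 0.3 kcal/mol, too little to call one the lower. A last remark on the route taken. Just one of the two ways over the top was computed.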